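`C[C:7]([O:2][C:6](=[O:1])[N:4]1[CH2:5][C@@H](N(C(Nc2ccc(cc2)F)=O)C[CH2:3]1)c1ccccc1)(C)C`

The part that moves is C6-N4, the bond joining the carbonyl carbon to a nitrogen of the piperazine ring. You asked what it takes to turn that bond in this molecule: `C[C:7]([O:2][C:6](=[O:1])[N:4]1[CH2:5][C@@H](N(C(Nc2ccc(cc2)F)=O)C[CH2:3]1)c1ccccc1)(C)C`

No bond forms or breaks: this is a turn about the carbon-nitrogen bond in a carbamate. O1 and O2 both sit on C6, O2 carries the tert-butyl group C7, and N4 carries the ring methylenes C3 and C5. The geometries and energies were produced by the neural network potential OrbMol v2.

The forecaster reasoned that the lone pair on N4 fed the carbonyl and that turning the bond took this overlap away. It noted that O2, carrying the bulky tert-butyl group, competed to feed the same carbonyl, which made the bond weaker than in an amide and pointed to a barrier clearly below an amide's. C3 and C5 were both ordinary carbons, with C5 beside the phenyl-bearing carbon and C3 beside an unsubstituted methylene, and so it judged that start and end differed only remotely and lay almost level. It gave the phenyl group little steric say over the barrier, thinking it likely to be equatorial (probably a mistake, since a group beside an acylated ring nitrogen usually sits axial), and it set the urea arm aside as too distant to matter. At the saddle it pictured N4 pyramidalising, its lone pair roughly perpendicular to the pi system of the carbonyl, while the donation from O2 strengthened and the tert-butyl group stayed anti to the ring. With nothing around the molecule to stabilise its polar ground state, it held the barrier at a middling height. It also expected C6-N4 to stretch almost to a single bond between a carbonyl carbon and an amine nitrogen.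

Take the energies first. The measure is gas-phase electronic energy, from the first minimum, except where stated. The calculation gives a saddle point 18.4 kcal/mol above the start in electronic energy. The path began from one initial conformer. The thermal treatment gives 18.1 kcal/mol as the free energy of activation at 298 K (low modes after Grimme). On the barrier in electronic energy the forecaster gave 15.0 kcal/mol, which is 3.4 kcal/mol too low. The end lies at 0.9 kcal/mol in electronic energy against the start, which counts as level. The free energy of the step at 298 K comes to 0.6 kcal/mol.

Now read the geometry, starting with the two ring carbons on N4. C3 and C5 trade places: C3 is on the side of O1 in the first minimum, C5 in the second minimum. The torsion O1-C6-N4-C3 is about 10° in the first minimum, 66° in the transition structure and about -170° in the second minimum. The torsion angle O1-C6-N4-C5 passes from about 170° through -62° at the transition state to about -15°. At the transition state both groups on N4 lean toward O1, one on each face of the carbonyl plane. Only one of the two ways over the top was followed.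

Next come the bonds at C6. C6-N4 comes to 1.42 Å at the saddle, against 1.36 Å in the first minimum and 1.37 Å in the second minimum. The guess of 1.44 Å for the axis at the transition state turned out 0.02 Å too long. C6-O1 is 1.21 Å at all three points. The angle sum at N4 moves from 357° through about 335° at the saddle to 356°. The twist about O2-C6 (zero when flat) is about 0° in the first minimum, about 0° at the transition state and about 5° in the second minimum.

A last word on where these figures come from. The potential was trained to match ωB97M-V with def2-TZVPD.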